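What happens when these two ketenes meet, and which atoms end up bonded to which?

Begin with what the drawing puts on and next to the reacting atoms: `CCC(C)=[C:4]=[O:5].CC(C)[CH:3]=[C:8]=O>>CC/C(C)=[C:4]1\[O:5][C:8](=O)[C@@H:3]1C(C)C`.

The step drawn here, read from left to right, is a [2+2] cycloaddition of two ketenes to a 4-alkylidene beta-lactone (the diketene type).

One ketene has C4 as its central carbon. C4 is double-bonded to O5 and, on its other side, double-bonded to an unlabelled carbon that carries an ethyl group and a methyl group. C4 itself bears no hydrogen, and those two alkyl groups stand one atom away from it. The other ketene has C8 as its central carbon, with a double bond to an unlabelled oxygen and a double bond to C3. C3 is the end carbon of this ketene, and it carries one hydrogen and an isopropyl group. The atoms to watch are therefore C3 and C8 from the ketene with the isopropyl group, and C4 and O5 from its partner.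

Two bonds form between the molecules. C3-C4 forms, joining the end carbon of the ketene with the isopropyl group to the central carbon of its partner. C8-O5 forms, joining the central carbon of the ketene with the isopropyl group to the oxygen of its partner. Within the molecules, C3-C8 drops to a single bond. C4-O5 drops to a single bond as well.

What is new in the product is a four-membered ring of C3, C4, O5 and C8. O5 now links C4 and C8 inside that ring. C8 bears its unlabelled oxygen as a carbonyl group, C4 bears the double bond to the carbon with the ethyl and methyl groups, and C3, drawn as a stereocentre, bears its hydrogen and the isopropyl group.

B3LYP-D3(BJ)/def2-SVP for energies, geometries and harmonic frequencies alike, ideal gases at 298.15 K and 1 atm each; in this class two molecules meet at the saddle point, and barriers count from the separated molecules. The Gibbs free energy of activation is the electronic barrier plus the changes in zero-point energy and thermal enthalpy, plus the entropy term, which is minus the temperature times the change in entropy. In electronic energy 20.4 kcal/mol, in free energy 34.3 kcal/mol: this reaction's correction comes to +13.9 kcal/mol. The entropy term alone comes to +13.3 kcal/mol: at the saddle point two molecules move as one unit, and free motion has turned into vibration. 272 reactions counted for the class: a median correction of +14.0 kcal/mol, four in five between +13.1 kcal/mol and +14.9 kcal/mol; here it lies inside that range. A margin of 0.9 kcal/mol around the electronic barrier plus 14.0 kcal/mol took in at least four in five of these reactions: keep it for a further reaction. Here: 20.4 kcal/mol plus 14.0 kcal/mol makes 34.4 kcal/mol, against 34.3 kcal/mol computed: 0.1 kcal/mol apart, inside the margin.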